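On seeing `C[N:8]1C=C=[N:2][CH:9]1O`, the forecaster thought of a cumulated pair of double bonds confined in a five-membered ring. It reasoned that such a unit would be bent away from the straight line it wants, and that the starting ring should therefore be rich in energy. What is drawn is plain enough. N8 carries a methyl group, C9 carries a hydroxyl group and a hydrogen, and C9 bridges N8 and N2. In the step to `C/[N:8]=C/[C-]=[N+:2]=[CH:9]O` the C9-N8 bond breaks and the ring opens to a chain with formal charges on N2 and on the carbon beside it.

The forecaster expected the relief of the bent cumulene to be released almost as soon as the ring bond stretches. It reasoned that the lone pair on N8 would push into the new imine, and that the oxygen on C9 would support the iminium character developing there. The forecaster thought the methyl group on N8 would help a little as well. As a counterweight, the forecaster argued that the separation of charge in the open chain should cost something without a medium around it, so that a barrier would remain. From an energy-rich reactant and an energy-releasing step the forecaster inferred that the transition state should come early, with the breaking bond only moderately stretched.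

What has to be known first? How long the ring bond is to begin with, and how long at the saddle point. The optimised structures show C9-N8 measuring 1.52 Å at the reactant end of the path and C9-N8 measuring 1.94 Å at the transition state. On that length, the forecast of 2.02 Å for C9-N8 is 0.08 Å longer than the calculated value and counts as a hit.

A length alone does not tell how much bond is left. For that a convention is needed: the charges are IAO charges and the bond orders are of Wiberg's kind, in the IAO basis, at B3LYP-D3(BJ)/def2-SVP. The saddle point carries a C9-N8 bond order of 0.41 at the transition state and a C9-N2 bond order of 1.32. Where does the charge go meanwhile? The nitrogen has -0.05 e on N8 at the reactant end of the path and -0.14 e on N8 at the transition state, while the carbon has 0.26 e on C9 at the reactant end of the path and 0.26 e on C9 at the transition state. Is there any intermediate stop along the way? In the calculation the path has a single stage. How far along that stage does the saddle point lie? Counted by bond order, C9-N8 has covered 51% of the way to its product bond order at the transition state. The blind forecast that the transition state would be early does not hold: the transition state is central.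

Now the energies, and before them what they refer to: unless something else is named, an energy here is an electronic energy at ωB97M-V/def2-TZVP on geometries from B3LYP-D3(BJ)/def2-SVP in the gas phase, and a barrier is counted from the minimum at the reactant end of the path. Where does the open chain end up? The ring opening comes with a -6.4 kcal/mol reaction energy in electronic energy between the minima at the two ends of the path at ωB97M-V/def2-TZVP//B3LYP-D3(BJ)/def2-SVP in the gas phase. How high is the climb, and does the answer depend on the functional? The geometry's own level yields a 5.3 kcal/mol barrier in electronic energy above the minimum at the reactant end of the path at B3LYP-D3(BJ)/def2-SVP in the gas phase. A second functional returns an 8.7 kcal/mol barrier in electronic energy above the minimum at the reactant end of the path at M06-2X/def2-TZVP//B3LYP-D3(BJ)/def2-SVP in the gas phase. The reference calculation gives an 8.8 kcal/mol barrier in electronic energy above the minimum at the reactant end of the path at ωB97M-V/def2-TZVP//B3LYP-D3(BJ)/def2-SVP in the gas phase. Against this value, the blind forecast of 12.0 kcal/mol for the barrier in electronic energy above the minimum at the reactant end of the path at ωB97M-V/def2-TZVP//B3LYP-D3(BJ)/def2-SVP in the gas phase lies 3.2 kcal/mol over the calculated value.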